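Both reactions start from the same kind of open chain and close it in the same way. The phenoxy case is drawn as `C[C:2]#[N+:7][CH-:3][C:6](Oc1ccccc1)=[CH2:9]>>C[C:2]1=[N:7][CH:3]=[C:6](Oc2ccccc2)[CH2:9]1`, and the difluoromethyl case as `C[C:2]#[N+:7][CH-:3][C:6](C(F)F)=[CH2:9]>>C[C:2]1=[N:7][CH:3]=[C:6](C(F)F)[CH2:9]1`. In each reactant a carbon C2, carrying a methyl group, is triply bonded to N7, which bears the positive formal charge; N7 is joined to C3, which bears the negative one; C3 is joined to C6, and C6 is double-bonded to the methylene end C9. The drawn change is the same in both: the new bond C2-C9 forms, C2-N7 drops to a double bond, C3-C6 rises to a double bond, and C6-C9 drops to a single bond. The drawn product holds a five-membered ring.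

One thing is varied: the group on C6, phenoxy in one reactant and difluoromethyl in the other. C6 is an atom of both C3-C6 and C6-C9, and it stands next to C9, one end of the new bond. What does this exchange do to the barrier, and what does it do at the atoms of the new bond?

Throughout, energies are given in electronic energy at ωB97M-V/def2-TZVP//B3LYP-D3(BJ)/def2-SVP in the gas phase, unless something else is named, and a barrier is counted from the reactant at its lowest located minimum. Across the pair, from the phenoxy member to the difluoromethyl member the barrier in electronic energy above the reactant at its lowest located minimum at ωB97M-V/def2-TZVP//B3LYP-D3(BJ)/def2-SVP in the gas phase goes down by 1.2 kcal/mol, from 11.4 kcal/mol to 10.2 kcal/mol. Beside this stands a second comparison: the barrier in electronic energy above the reactant at its lowest located minimum at B3LYP-D3(BJ)/def2-SVP in the gas phase for the phenoxy member, 13.6 kcal/mol, and that for the difluoromethyl member, 13.6 kcal/mol, are about the same.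

Now the two transition states. By bond order is meant the Wiberg bond order in the IAO basis, by charge the IAO charge, at B3LYP-D3(BJ)/def2-SVP. The transition state is early in both members. The group was exchanged next to C9, and the bond to ask about is C2-C9. How long is it at each saddle point, and what charge sits on C2, its other end? The two members are about the same in the C2-C9 distance and the charge on C2, all at the transition state.

Where does each step end, once the ring has closed? The reaction energy in electronic energy between the separate, relaxed molecules of the two sides at ωB97M-V/def2-TZVP//B3LYP-D3(BJ)/def2-SVP in the gas phase for the phenoxy member, -47.1 kcal/mol, is higher than that for the difluoromethyl member, -52.2 kcal/mol.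

The atom left to examine is C9 itself, the methylene end next to the varied group. What charge does it carry at each transition state? The charge on C9 at the transition state of the phenoxy member, -0.40 e, is more negative than that at the transition state of the difluoromethyl member, -0.34 e.

Which charge on C9 goes with which barrier in this pair?

In this pair the lower barrier in electronic energy above the reactant at its lowest located minimum at ωB97M-V/def2-TZVP//B3LYP-D3(BJ)/def2-SVP in the gas phase goes with the less negative charge on C9 at the transition state.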